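Here is the problem as it is set. We have the step `C=C(C)[CH:4]=[O:8].[CH3:7][CH2:6][CH3:2]>>[CH2:7]=[CH2:6].C=C(C)[CH:4]([OH:8])[CH3:2]`, in which the aldehyde `C=C(C)C=O` meets the alkane `CCC` and gives `C=C` and the alcohol `C=C(C)C(C)O`. How high is the barrier, and what kind of transition state is this?

The RGD1 data set reports no path followed from this saddle point at a DFT level; it assigned the saddle point to this reaction with a trained classifier. The saddle point and the energies are the set's: electronic energies at B3LYP-D3/TZVP in the gas phase, each side as the set optimised it, each molecule on its own. Ours, at B3LYP-D3(BJ)/def2-SVP on the set's geometries, are the bond orders (Wiberg, IAO basis) and the IAO charges.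

We read the structures. In the reactants C2 is the methyl carbon bonded to C6, and H7 sits on C7. In the products C2 is bonded to C4 and the former H7 to O8. So C2-C4 forms, H7-O8 forms, C6-C2 breaks and C7-H7 breaks. C6-C7 rises to a double bond, and C4-O8 drops to a single bond. At the transition state the reacting atoms form a ring of six atoms.

What would one say without a computer? The forecaster reasoned that the alkane offers only strong, non-polar bonds. It reasoned that these would have to stretch considerably before the new bonds could compensate, so it expected a very high barrier. The forecaster judged the step to be endothermic and therefore expected a late transfer of the hydrogen. It pictured the breaking bond to carbon as well stretched, and it pictured the forming bond to oxygen as fairly short.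

Now we bring in the energies. For the climb the calculation finds a 95.3 kcal/mol barrier above the separate reactants. The blind forecast of 68.0 kcal/mol for the barrier lies 27.3 kcal/mol under the calculated value. Between the two sides we have a reaction energy of 19.6 kcal/mol. The way back has a 75.8 kcal/mol reverse barrier above the separate products.

Next, the geometry of the ring. The optimised saddle point shows C2-C4 at 2.28 Å and H7-O8 at 1.29 Å and C6-C2 at 2.36 Å and C7-H7 at 1.29 Å at the transition state. On the oxygen side of the hydrogen: the forecast of 1.22 Å for H7-O8 is 0.07 Å shorter than the calculated value and counts as a hit. The forecast of 1.38 Å for C7-H7 is 0.09 Å longer than the calculated value and counts as a hit.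

How far has each bond come? On the two forming bonds we write up that C2-C4 has made 41% of its change in bond order, and H7-O8 has made 43% of its change in bond order. For the two breaking bonds, C6-C2 has made 60% of its change in bond order, and C7-H7 has made 50% of its change in bond order. Over the whole ring, on average the four forming and breaking bonds stand at 48% of their change in bond order.

The answer: a barrier of 95.3 kcal/mol above the separate reactants at B3LYP-D3/TZVP; a central transition state.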